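At the reactant end of the path stands `CS[C:2](=[S:7])[O:8][c:1]1ccccc1C(F)(F)F`. Its central carbon, C2, carries a methylsulfanyl group, a double bond to S7 and a single bond to O8. O8 in turn is bonded to C1 of a benzene ring, and the ring carbon next to C1 bears the trifluoromethyl group. The product end is `CS[C:2](=[O:8])[S:7][c:1]1ccccc1C(F)(F)F`: C2 still carries the methylsulfanyl group, now with a double bond to O8 and a single bond to S7, and S7 is bonded to C1. The step as drawn, with the reacting atoms labelled, is `CS[C:2](=[S:7])[O:8][c:1]1ccccc1C(F)(F)F>>CS[C:2]([S:7][c:1]1ccccc1C(F)(F)F)=[O:8]`. As drawn, from left to right, this step is a 1,3 shift of an aryl group from oxygen to sulfur in O-aryl thiono compounds.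

The drawing settles which bonds are involved. C1-S7 forms and C1-O8 breaks. O8-C2 rises to a double bond, and C2-S7 drops to a single bond. The ring, its trifluoromethyl group and the methylsulfanyl group are drawn alike on both sides. S7 starts bonded to C2 alone and ends bonded to C2 and C1; O8 starts bonded to C2 and C1 and ends bonded to C2 alone. So C1 exchanges O8 for S7, and C2 is bonded to both of these atoms on each side of the arrow. The drawing leaves open the energy of this exchange and the place of its transition state along the path.

Throughout, energies are given in electronic energy at B3LYP-D3(BJ)/def2-SVP in the gas phase and a barrier is counted from the minimum at the reactant end of the path, unless something else is named. Likewise, bond orders are Wiberg bond orders in the IAO basis and charges are IAO charges.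

Attention belongs on the two bonds at C1, C1-S7 and C1-O8, partway up the climb. Once 26% of the stretch of the path in which the bonds change lies behind, the electronic energy at B3LYP-D3(BJ)/def2-SVP in the gas phase has come to 30.3 kcal/mol above the minimum at the reactant end of the path; C1-S7 measures 2.43 Å (bond order 0.22), C1-O8 measures 1.58 Å (0.78).

Where does the transition state lie? Early or late is judged here by the bond orders: on average the two forming and breaking bonds have come 54% of their way at the transition state (early under 40%, late over 60%), which makes it central; the place on the way, in per cent of the stretch, is a second measure. 51% of the stretch of the path in which the bonds change lies before the transition state.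

What do C1-S7 and C1-O8 look like at that place on the path? Once 51% of the stretch of the path in which the bonds change lies behind, the electronic energy at B3LYP-D3(BJ)/def2-SVP in the gas phase has come to 40.2 kcal/mol above the minimum at the reactant end of the path; C1-S7 measures 2.28 Å (bond order 0.55), C1-O8 measures 1.84 Å (0.45).

At 51% of that stretch the path is not yet at its end: the energy there lies 51.1 kcal/mol above the minimum at the product end of the path. The calculation gives a reaction energy that comes to -10.9 kcal/mol in electronic energy between the minima at the two ends of the path at B3LYP-D3(BJ)/def2-SVP in the gas phase.

The path runs in one stage.

How high is the barrier along this path? The path carries a barrier that comes to 40.2 kcal/mol in electronic energy above the minimum at the reactant end of the path at B3LYP-D3(BJ)/def2-SVP in the gas phase. Beside it stands a barrier that comes to 40.9 kcal/mol in electronic energy above the minimum at the reactant end of the path at ωB97M-V/def2-TZVP//B3LYP-D3(BJ)/def2-SVP in the gas phase.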